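`CS/[CH:2]=[CH:1]/[CH:4]=[CH2:8].COCC[CH:6]=[O:5]>>COCC[C@H:6]1[C@@H:2](SC)[CH:1]=[CH:4][CH2:8][O:5]1`

`CS/[CH:2]=[CH:1]/[CH:4]=[CH2:8].FC[CH:6]=[O:5]>>CS[C@@H:2]1[CH:1]=[CH:4][CH2:8][O:5][C@@H:6]1CF`

The pair shown is made of two reactions of a single class: each time, from left to right as drawn, a hetero-Diels-Alder reaction of a diene with a heterodienophile.

The single change between the two reactions is one group on the aldehyde: where the fluoro member has a fluorine atom, the methoxymethyl member has a methoxymethyl group. The left-hand side of each member holds two molecules, the same diene and an aldehyde. The diene is an open chain of four carbons, C2, C1, C4 and C8, with double bonds C2-C1 and C4-C8 and a methylthio group on C2. The carbonyl group of the aldehyde is C6 and O5. The right-hand side of each member holds one molecule with a ring of six atoms: O5, C6, C2, C1, C4 and C8. Two bonds are new there, C2-C6 and C8-O5. C6-O5 drops to a single bond, as do C2-C1 and C4-C8, and C1-C4 rises to a double bond. The changed group stands not on C6 but on an atom next to it. On the left-hand side it is bonded to the methylene carbon attached to C6, and on the right-hand side it is bonded to that same methylene carbon, now a ring substituent at C6.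

Lower means more negative or less positive, and a lower member is named only where the two differ by more than 1.0 kcal/mol; gas phase and electronic energy are common to the four reaction energies; a reaction energy is, for both members, the difference between the separate, relaxed molecules of the two sides, left-hand side subtracted from right-hand side; reactants and products keep the structures optimised at B3LYP-D3(BJ)/def2-SVP, at whichever level their energy is computed. At B3LYP/def2-SVP, -16.5 kcal/mol is computed as the reaction energy of the methoxymethyl member, -20.5 kcal/mol as that of the fluoro member: a difference of 4.0 kcal/mol, and the fluoro member lies lower. The methoxymethyl member has a reaction energy of -26.1 kcal/mol at B3LYP-D3(BJ)/def2-SVP, the fluoro member one of -28.7 kcal/mol: a difference of 2.6 kcal/mol, and the fluoro member lies lower. Subtracting the methoxymethyl member's reaction energy from the fluoro member's gives the energy of a formal exchange: the fluoro member's reaction forwards, the methoxymethyl member's backwards. From B3LYP/def2-SVP to B3LYP-D3(BJ)/def2-SVP, -9.6 kcal/mol is the shift of the methoxymethyl member's reaction energy and -8.2 kcal/mol that of the fluoro member's; with its sign, the difference is -4.0 kcal/mol before and -2.6 kcal/mol after the change, 1.4 kcal/mol apart. The count for this class covers 1,499 pairs built from 1,358 reactions: 0.4 kcal/mol is the median size of a difference's change, 6.8 kcal/mol that of a reaction energy's shift; in eight pairs out of ten the change is 1.3 kcal/mol or less; a lower member can be named at B3LYP/def2-SVP in 1,148 pairs: at B3LYP-D3(BJ)/def2-SVP the same member is lower in 1,013, the other in 6, and the call is too close in 129; this pair is one of the pairs counted for the class. Looking ahead to the next pair of this class, estimate the difference at B3LYP-D3(BJ)/def2-SVP by the one at B3LYP/def2-SVP; eight times out of ten the two lie within 1.3 kcal/mol; of the 1,148 ranked pairs the ranking survives in 1,013; for a single reaction energy the median shift is 6.8 kcal/mol: at least twice a difference's 0.4 kcal/mol; agreement between the two settings is counted; the accuracy of either level is a separate matter. This pair: a change of 1.4 kcal/mol in the difference, outside the 1.3 kcal/mol that covers eight pairs in ten; the fluoro member stays the lower member, at B3LYP/def2-SVP and at B3LYP-D3(BJ)/def2-SVP.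

How often such an estimate holds was counted on some computed cases of the class; for further cases it may hold less often.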